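What barrier and what reaction energy does the step `CC(C)[C:2]1=[C:8](Cl)[CH2:5][S:3](=O)(=O)[CH2:4]1>>CC(C)[C:2]([C:8](Cl)=[CH2:5])=[CH2:4].O=[S:3]=O` have at each level of theory applied to its structures?

Two bonds have to break, C5-S3 and C4-S3, and no new bond joins atoms that were apart. In the carbon frame, C5-C8 rises to a double bond, C2-C4 rises to a double bond, and C8-C2 drops to a single bond. The ring as drawn has five atoms: S3, C4, C2, C8 and C5. S3 carries two oxygens, C2 carries the isopropyl group and C8 carries the chlorine. C4 and C5 are the two methylene carbons attached to S3, and each ends as a methylene end of the diene. S3 leaves with its two oxygens as sulfur dioxide. The step drawn here, read from left to right, is a cheletropic loss of sulfur dioxide from a 3-sulfolene to a diene.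

The saddle point and the minima on both sides were optimised at B3LYP-D3(BJ)/def2-SVP, in the gas phase; every other level here is a single point on those structures. Three questions stay open. How high is the saddle point above the ring? What energy separates the ring from the diene and sulfur dioxide? How far do these two numbers differ from one level to another?

What follows is electronic energy at B3LYP-D3(BJ)/def2-SVP in the gas phase wherever nothing else is named, with each barrier counted from the reactant at its lowest located minimum. For the breaking of C5-S3 and C4-S3 the calculation gives a barrier of 20.8 kcal/mol in electronic energy above the reactant at its lowest located minimum at B3LYP-D3(BJ)/def2-SVP in the gas phase. Between the ring and its two products it finds a 10.5 kcal/mol reaction energy in electronic energy between the separate, relaxed molecules of the two sides at B3LYP-D3(BJ)/def2-SVP in the gas phase.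

Next comes B3LYP/def2-SVP, with the same basis set and the dispersion term left out. On the structures already in hand, the step has a barrier of 21.6 kcal/mol in electronic energy above the reactant at its lowest located minimum at B3LYP/def2-SVP//B3LYP-D3(BJ)/def2-SVP in the gas phase. The reaction as a whole comes to a 4.1 kcal/mol reaction energy in electronic energy between the separate, relaxed molecules of the two sides at B3LYP/def2-SVP//B3LYP-D3(BJ)/def2-SVP in the gas phase. At B3LYP-D3(BJ)/def2-SVP, in electronic energy, the D3(BJ) dispersion term moves the barrier, counted from the reactant at its lowest located minimum, by 0.8 kcal/mol, which counts as about the same.

One further level remains, with another functional and another basis set. The step here carries a barrier of 31.6 kcal/mol in electronic energy above the reactant at its lowest located minimum at M06-2X/6-31G(d)//B3LYP-D3(BJ)/def2-SVP in the gas phase. For the reaction as a whole, the calculation arrives at a 17.5 kcal/mol reaction energy in electronic energy between the separate, relaxed molecules of the two sides at M06-2X/6-31G(d)//B3LYP-D3(BJ)/def2-SVP in the gas phase. In electronic energy in the gas phase, the change from B3LYP-D3(BJ)/def2-SVP to M06-2X/6-31G(d)//B3LYP-D3(BJ)/def2-SVP raises the barrier, counted from the reactant at its lowest located minimum, by 10.8 kcal/mol.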